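Which bonds have to be made and broken in `C[C:9](=[CH2:6])[CH-:4][N+:2]#[C:1]c1ccccc1Cl>>C[C:9]1=[CH:4][N:2]=[C:1](c2ccccc2Cl)[CH2:6]1`? The step drawn here, read from left to right, is a 1,5-electrocyclisation of a C-vinyl nitrile ylide. The reactant `[CH2:6]=[C:9](C)[CH-:4][N+:2]#[C:1]c1ccccc1Cl` is an open chain of five heavy atoms, running C1, N2, C4, C9, C6. C1 is the nitrile carbon: it bears an ortho-chlorophenyl group and is triply bonded to N2, which carries the formal positive charge. C4 carries one hydrogen and the formal negative charge, and it links N2 to C9. C9 bears a methyl group and is double-bonded to C6, the methylene end of the vinyl unit. One new sigma bond has to be made, C1-C6, between the two ends of the chain, and none has to be broken outright. C9-C6 drops to a single bond, C4-C9 rises to a double bond, and C1-N2 goes from a triple to a double bond. The product `C[C:9]1=[CH:4][N:2]=[C:1](c2ccccc2Cl)[CH2:6]1` is a neutral five-membered ring, with C6 now a methylene between C1 and C9. Gas phase, electronic energies, barriers from the reactant at its lowest located minimum; the geometries come from B3LYP-D3(BJ)/def2-SVP. 13.9 kcal/mol at M06-2X/def2-TZVP, 10.2 kcal/mol at ωB97M-V/def2-TZVP: this step's barrier moves by -3.7 kcal/mol between the two. Of its class 145 steps are computed alike: for them that move has a median of -3.0 kcal/mol, and eight of ten lie between -3.4 kcal/mol and -2.6 kcal/mol: this step lies under the lower end of that span. With the median of the class added, the barrier at M06-2X/def2-TZVP met the one at ωB97M-V/def2-TZVP within 0.4 kcal/mol in eight of ten or more of the counted steps; the same sum and allowance serve for a next step computed alike. Left as it stands, this step's 13.9 kcal/mol at M06-2X/def2-TZVP lies 3.7 kcal/mol from its barrier at ωB97M-V/def2-TZVP; the sum with the median is 10.9 kcal/mol, 0.7 kcal/mol the distance left: outside the allowance. The 145 steps counted include this step.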